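Where along its path does the saddle point of the step `C[C@@H:6]1[CH:7]=[C:3](C2CC2)[CH2:5][N:4]=[N:2]1>>C/[CH:6]=[CH:7]\[C:3](C1CC1)=[CH2:5].[N:4]#[N:2]` lie, how does that go with the reaction energy, and does this step stand with its class?

Two bonds have to be broken, C6-N2 and C5-N4; the multiple bonds to be made are C6-C7, C3-C5 and N4-N2, each between atoms already joined in the reactant. The step drawn here, read from left to right, is a retro-Diels-Alder loss of dinitrogen from a 3,6-dihydropyridazine to a diene.

The reactant, `C[C@@H:6]1[CH:7]=[C:3](C2CC2)[CH2:5][N:4]=[N:2]1`, is a six-membered ring of four carbons and two nitrogens. Going round it, N2 is joined to C6, C6 to C7, C7 to C3, C3 to C5, C5 to N4, and N4 to N2. As drawn, the ring holds two double bonds, C7-C3 and N4-N2, and C6 and C5 are the two saturated ring carbons, each bound to one nitrogen. C6 carries a methyl group and one hydrogen and is the one stereocentre of the reactant. C5 carries two hydrogens. C7, beside C6, carries one hydrogen. C3, beside C5, carries the cyclopropyl group and bears no hydrogen. N2 and N4 carry no substituent.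

In the step, C6-N2 breaks and C5-N4 breaks, which opens the ring at both of its saturated carbons. The two nitrogens leave as `[N:4]#[N:2]`, and N4-N2 rises to a triple bond. What remains is an open chain of four carbons, C5, C3, C7 and C6 in a row. C6-C7 rises to a double bond, C3-C5 rises to a double bond and C7-C3 drops to a single bond, so the diene `[CH2:5]=[C:3](/[CH:7]=[CH:6]\C)C1CC1` has its double bonds at the two ends of that chain. C5 becomes a methylene end of the diene, and C6 becomes a doubly bound carbon holding the methyl group and one hydrogen. The stereocentre of the reactant is gone in the products. The cyclopropyl group sits on C3, an inner carbon of the chain. The cyclopropyl group and the methyl group pass into the diene as they stand.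

Counted from the minimum at the reactant end of the path, the energies are electronic, at B3LYP-D3(BJ)/def2-SVP in the gas phase; how far a bond has come is measured by the share made of its change in Wiberg bond order from end to end of the path. 13.4 kcal/mol up to the saddle point, -30.5 kcal/mol from end to end of the path. The saddle point has C6-N2 at 1.84 Å (bond order 0.56) and C5-N4 at 1.89 Å (bond order 0.56). At the saddle point the two breaking bonds have come 42% of their way on the mean; its class, 274 steps computed alike, has a median of 38%, with eight of ten from 35% to 41%: this step lies at the upper edge of that span, within a point of its end. Cut in two at their median reaction energy, -31.5 kcal/mol, these steps stand so: the more downhill half has its saddle points at a median of 38%, the other half at 39%: within a point of each other: in this class the two halves do not part; this step is of the less downhill half. Three classes computed alike, in the order of their median reaction energies, each with that median and with the median of how far the bonds have come at its saddle points: this step's own class, 274 steps: -31.5 kcal/mol, 38%; 37 steps of the kind a transfer of two hydrogens from formic acid to an imine, drawn as one step: -17.3 kcal/mol, 50%; 152 steps of the kind a [1,5]-sigmatropic shift of a silyl group around a cyclopentadiene ring: +1.4 kcal/mol, 51%. In this step's class the bonds have come within 3 points of the class's median in eight of ten or more of the steps: so much to allow for on a next step of the class.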